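Begin at the reactant end of the path, with the two partners in front of you, and read the whole step from left to right: `[CH2:4]=[O+:6][O-:2].COC(=O)O[CH:3]=[CH2:1]>>COC(=O)O[C@H:3]1[CH2:4][O:6][O:2][CH2:1]1`. As drawn, from left to right, this step is a 1,3-dipolar cycloaddition of a carbonyl oxide to an alkene.

Take the left-hand partner and put your finger on each atom. C4 is a methylene carbon, joined by a double bond to the central oxygen O6, and O6 carries a formal positive charge. O2 is the terminal oxygen, joined to O6 by a single bond, and it carries a formal negative charge. Now the right-hand partner. C3 and C1 are the two alkene carbons, joined by a double bond. C1 is a bare methylene end. C3 bears one hydrogen and the methoxycarbonyloxy group, whose oxygen links C3 to a carbonyl carbon that also carries a methoxy group.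

Then look across the arrow. You find a five-membered ring with three carbons and two oxygens, the two oxygens bonded to each other, and the methoxycarbonyloxy group stays on its ring carbon. Comparing the two sides tells you what has to happen. Two bonds form: C4-C3 and O2-C1. C4-O6 drops to a single bond, and C3-C1 drops to a single bond. The formal charges on O6 and O2 are gone. The transition state you will meet on this path is the endo one.

Two conventions, and then you can walk the path. Barriers are counted from the complex of the two partners; unless something else is named they are given in electronic energy, in the gas phase, at B3LYP-D3(BJ)/def2-SVP. By bond order is meant the Wiberg bond order in the IAO basis, by charge the IAO charge.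

Keep your eyes on C4-C3 and O2-C1 from here on. Where does the transition state lie? The transition state comes at 28% of the stretch of the path in which the bonds change. At that place, look at the pairs C4 and C3, O2 and C1: at 28% of the stretch of the path in which the bonds change the electronic energy at B3LYP-D3(BJ)/def2-SVP in the gas phase is 2.2 kcal/mol above the complex of the two partners, with C4-C3 at 2.37 Å (bond order 0.24), O2-C1 at 2.31 Å (0.23).

How high is the barrier? The calculation gives a 2.2 kcal/mol barrier in electronic energy above the complex of the two partners at B3LYP-D3(BJ)/def2-SVP in the gas phase. Beside it stands a 4.0 kcal/mol barrier in electronic energy above the complex of the two partners at ωB97M-V/def2-TZVP//B3LYP-D3(BJ)/def2-SVP in the gas phase.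

How far have the bond changes come at the transition state? Judged by how far the bond changes have come at the transition state, 21% on average (under 40% early, over 60% late), the transition state is early; the per cent of the stretch says where it lies on the way, which is another measure. The path has a single stage.

What do C4-C3 and O2-C1 look like further on? At 75% of the stretch of the path in which the bonds change the electronic energy at B3LYP-D3(BJ)/def2-SVP in the gas phase is 23.6 kcal/mol below the complex of the two partners, with C4-C3 at 1.81 Å (bond order 0.82), O2-C1 at 1.85 Å (0.75). At 75% of that stretch the path is not yet at its end: the energy there lies 35.7 kcal/mol above the minimum at the product end of the path. For the whole step the calculation has a reaction energy of -59.3 kcal/mol in electronic energy between the minima at the two ends of the path at B3LYP-D3(BJ)/def2-SVP in the gas phase.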